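Looking at `C#[C:5][O:4][C:3](=O)[O:6]C`, the forecaster thought at once of a handover: it pictured the ethynyl carbon being given from one carbonate oxygen to the other while carbon dioxide leaves. Let us draw that on the board for ourselves. In the reactant, C5 is bonded to O4, O4 to C3, and C3 to O6, which bears the methyl group. In the products `C#[C:5][O:6]C` and `O=[C:3]=[O:4]`, C5 sits on O6, and C3 keeps O4. So O6-C5 forms, O4-C5 breaks and C3-O6 breaks, and the four reacting atoms make a ring of four at the saddle point.

Now the reasoning toward the guesses. The forecaster argued that a four-centre exchange should be costly because the orbitals would be poorly aligned. It reasoned that the linear migrating carbon would be reluctant to bend, and that neither oxygen would be a strong leaving group on its own. It thought that nothing outside the ring could steady the developing separation of charge. Against that, the forecaster judged the alkynyl carbon to be a somewhat better migrating group than a saturated one, which it thought would keep the cost from being extreme. It expected the energy released in making carbon dioxide to be only partly available in the four-membered ring. On position, the forecaster reasoned that bond making and bond breaking would go on jointly and that the product side would be only moderately favoured, so it expected a central transition state. For the lengths, it expected both breaking bonds to be clearly stretched. It expected O4-C5 to be the longer of the two because the migrating carbon would be largely detached from O4 while the new bond was still forming.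

We turn to the geometry that the calculation gives. The saddle point shows O6-C5 at 1.55 Å and O4-C5 at 1.61 Å and C3-O6 at 1.52 Å at the transition state. For the bookkeeping of the bonds we note that charges are IAO charges and bond orders are Wiberg bond orders in the IAO basis, at B3LYP-D3(BJ)/def2-SVP on the data set's geometries. On how far the ring has changed: the three forming and breaking bonds have made 45% of their change in bond order on average at the transition state, and the calculation gives a synchronicity of 0.86 at the transition state.

Next we need the heights, and for these energies are given in electronic energy at B3LYP-D3/TZVP in the gas phase, unless something else is named, and a barrier is counted from the reactant as the data set optimised it on its own. The RGD1 data set reports no path followed from this saddle point at a DFT level; it assigned the saddle point to this reaction with a trained classifier; the energies, at B3LYP-D3/TZVP, are the set's own, and the bond orders and charges are ours, at B3LYP-D3(BJ)/def2-SVP on the set's geometries. The calculation gives a barrier in electronic energy at B3LYP-D3/TZVP in the gas phase (above the reactant as the data set optimised it on its own) that comes to 62.1 kcal/mol. Between the two sides it gives a -11.8 kcal/mol reaction energy in electronic energy at B3LYP-D3/TZVP in the gas phase (between the molecules of the two sides, each as the data set optimised it on its own). For the way back it gives a 73.9 kcal/mol reverse barrier in electronic energy at B3LYP-D3/TZVP in the gas phase (above the separate products, each as the data set optimised it on its own).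

Now we go item by item. On the height: the blind forecast of 48.0 kcal/mol for the barrier in electronic energy at B3LYP-D3/TZVP in the gas phase (above the reactant as the data set optimised it on its own) lies 14.1 kcal/mol under the calculated value. On the position of the saddle point: the blind forecast that the transition state would be central holds: this is a central transition state. On the bond from the ethynyl carbon to the departing oxygen: the blind forecast of 1.95 Å for O4-C5 at the transition state is 0.34 Å longer than the calculated value. On the bond from the carbonyl carbon to the methoxy oxygen: the forecast of 1.85 Å for C3-O6 is 0.33 Å longer than the calculated value.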